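What happens at each reacting atom in this step, and how high is its barrier?

Start with what the drawing puts on the reacting atoms: `[BH3-:9][NH3+:3].C/[N:4]=[CH:1]/c1ccco1>>[BH2:9][NH2:3].C[NH:4][CH2:1]c1ccco1`. The step drawn here, read from left to right, is a transfer of two hydrogens from an amine borane to an imine.

Take the two molecules on the left in turn. In `[BH3-:9][NH3+:3]`, boron B9 and nitrogen N3 are joined by a single bond. B9 carries three hydrogens, H9 among them, and a formal negative charge. N3 carries three hydrogens, H3 among them, and a formal positive charge. The two hydrogens of the transfer therefore start on neighbouring atoms, one at each end of that bond.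

In `C/[N:4]=[CH:1]/c1ccco1`, a double bond joins carbon C1 to nitrogen N4. N4 carries a methyl group. C1 carries one hydrogen and a furan ring, a five-membered ring with one oxygen, attached through the ring carbon next to that oxygen. Neither atom of the double bond bears a formal charge as drawn.

Now the bonds. H3 passes from N3 to N4: H3-N3 breaks and H3-N4 forms. H9 passes from B9 to C1: B9-H9 breaks and H9-C1 forms. In the same step, C1-N4 drops to a single bond. The furan ring and the methyl group keep all their bonds as drawn.

On the right stands `C[NH:4][CH2:1]c1ccco1`, a secondary amine: N4 now bears the former H3, and C1 has become a methylene carbon. Beside it stands `[BH2:9][NH2:3]`, with two hydrogens on each of B9 and N3 and no formal charges.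

Gas phase, electronic energies, barriers from the separated molecules; the geometries come from B3LYP-D3(BJ)/def2-SVP. The barrier of this step: 6.7 kcal/mol at B3LYP-D3(BJ)/def2-SVP; 13.8 kcal/mol at ωB97M-V/def2-TZVP; the move, +7.1 kcal/mol. The class's own record, 44 steps computed alike: a median move of +7.1 kcal/mol, eight of ten from +6.5 kcal/mol to +8.5 kcal/mol: this step lies inside that span. What to allow for on a next step of this class computed alike: 1.4 kcal/mol around the barrier at B3LYP-D3(BJ)/def2-SVP with the class's median added, as in eight of ten or more of these steps. For this step the sum is 13.8 kcal/mol and the barrier at ωB97M-V/def2-TZVP 13.8 kcal/mol: 0.0 kcal/mol apart, within the allowance.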